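The bonds to track in `COC(=O)[C:4]1=[CH:7][C@@H:5]2[C:9](=O)[O:2][C@H:1]1[C:8](c1cccs1)=[CH:11]2>>COC(=O)[c:4]1[cH:7][cH:5][cH:11][c:8](-c2cccs2)[cH:1]1.O=[C:9]=[O:2]` are C5-C9 and C1-O2, and both break. The step drawn here, read from left to right, is a retro-Diels-Alder loss of carbon dioxide from the bicyclic adduct of a 2-pyrone and an alkyne.

Start with the reactant as a skeleton. C1 and C5 are its bridgeheads, each carrying one hydrogen, and three bridges of two atoms run between them: C4 and C7, C8 and C11, O2 and C9. The third bridge is a lactone link: C9 is the carbonyl carbon, bonded to C5, and O2 is the ring oxygen, bonded to C1. The other two bridges are alkene units, with C7-C4 and C11-C8 each drawn double.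

Now the groups. C4 carries the methyl ester group and is bonded directly to C1. C8 carries a thienyl ring, attached through the ring carbon next to sulfur, and is also bonded directly to C1. So C1, the bridgehead that holds the oxygen, has a substituted alkene carbon on each side. C5, the bridgehead that holds the carbonyl carbon, has C7 and C11 as neighbours, and each of those bears a hydrogen and nothing else. The two breaking bonds therefore stand in different surroundings as drawn: C1-O2 sits between the two substituted carbons, C5-C9 between the two unsubstituted ones.

Then the products. Cutting C5-C9 and C1-O2 removes the bridge of O2 and C9, and those two atoms leave with the carbonyl oxygen as carbon dioxide, `O=[C:9]=[O:2]`. O2-C9, a single bond in the lactone, rises to a double bond there. What remains is the ring of six carbons C1, C4, C7, C5, C11 and C8, a closed ring in the reactant too, and in `COC(=O)[c:4]1[cH:7][cH:5][cH:11][c:8](-c2cccs2)[cH:1]1` it is a benzene ring. C5-C7, C5-C11, C4-C1 and C1-C8, drawn single in the reactant, each gain double-bond character, while C7-C4 and C11-C8 go from drawn double to bonds of the benzene ring. The ester group stays on C4 and the thienyl ring on C8, so the two stand meta to each other, with C1 and its hydrogen between them. C1 and C5 are stereocentres as drawn, and in the product both are plain ring carbons bearing hydrogen. One molecule goes in and two come out, and both breaking bonds tie the lactone bridge to its bridgeheads.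

Energies are electronic, at B3LYP-D3(BJ)/def2-SVP in the gas phase, counted from the minimum at the reactant end of the path; how far a bond has come means the share made of its change in Wiberg bond order between the path's two ends. 16.0 kcal/mol up to the saddle point, -50.6 kcal/mol from end to end of the path. At the saddle point C5-C9 measures 1.79 Å (bond order 0.60) and C1-O2 measures 1.90 Å (bond order 0.47). On the mean the two breaking bonds have come 41% of their way at the saddle point; the 372 steps of its class computed alike show a median of 39%, eight of ten between 36% and 41%: this step lies at the upper edge of that span, within a point of its end. Cut in two at their median reaction energy, -53.4 kcal/mol, these steps stand so: the more downhill half has its saddle points at a median of 39%, the other half at 39%: within a point of each other: in this class the two halves do not part; this step is of the less downhill half. Three classes, computed alike and ordered by their median reaction energies, each with that median and, behind it, the median of how far the bonds have come at its saddle points: this step's class, 372 steps: -53.4 kcal/mol, 39%; a [4+2] cycloaddition of an alpha-oxoketene with a carbonyl compound to a 1,3-dioxin-4-one, 179 steps: -23.6 kcal/mol, 23%; a four-centre beta-elimination of a 2-substituted ethylsilane, 117 steps: -7.2 kcal/mol, 54%. Over the steps of this step's class the bond in C5-C9's place is the further along at the saddle point in 0 of every 100, the one in C1-O2's place in 83; in 17 the two are level or no call can be made; for this step no call can be made. In this step's class the bonds have come within 3 points of the class's median in eight of ten or more of the steps: so much to allow for on a next step of the class.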